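Student: What happens when these two molecules meet, and how high is the climb?

Tutor: Start with what is drawn: `FC(F)[CH2:3][OH:6].CCC[N:1]=[C:8](C)C>>FC(F)[CH:3]=[O:6].CCC[NH:1][CH:8](C)C`. On the left, C3 carries O6, H3 and one further hydrogen, and O6 carries H6. Right next to C3 stands a carbon with two fluorine atoms. In the other partner, N1 bears a propyl chain and is double-bonded to C8, and C8 carries two methyl groups. Now read off the changes. H3-C3 and O6-H6 break, while H3-C8 and H6-N1 form. C3-O6 rises to a double bond, and C8-N1 drops to a single bond. The step drawn here, read from left to right, is an uncatalysed transfer of two hydrogens from an alcohol to an imine.

Before any numbers, consider what a forecaster expected from these structures alone. The forecaster reasoned that the two fluorine atoms would make H3 a poorer hydride donor. It argued that the two methyl groups would make C8 less electrophilic, and both effects should raise the barrier. The forecaster reasoned that the same fluorine atoms would make the hydroxyl group more acidic, so O6-H6 should begin to break before H3-C3. The forecaster expected a path of one stage through a single transition state. The forecaster assumed a modest overall energy change, so the transition state should be central.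

Now to the calculation, and first to its terms. Unless something else is named, barriers are counted from the complex of the two partners and given in electronic energy, in the gas phase, at B3LYP-D3(BJ)/def2-SVP. Also, bond orders are Wiberg bond orders in the IAO basis.

Follow H6 first, on its way from O6 to N1. For these atoms and for H3, at 24% of the stretch of the path in which the bonds change, the electronic energy at B3LYP-D3(BJ)/def2-SVP in the gas phase is 29.4 kcal/mol above the complex of the two partners, with H3-C8 at 1.70 Å (bond order 0.16), H6-N1 at 1.15 Å (0.61), H3-C3 at 1.17 Å (0.75), O6-H6 at 1.42 Å (0.28).

Where does the transition state lie? The transition state lies at 37% of the stretch of the path in which the bonds change. The climb to that point comes out as a barrier of 36.8 kcal/mol at ωB97M-V/def2-TZVP//B3LYP-D3(BJ)/def2-SVP in the gas phase, in electronic energy, above the complex of the two partners. The path's own figure is a barrier of 31.4 kcal/mol at B3LYP-D3(BJ)/def2-SVP in the gas phase, in electronic energy, above the complex of the two partners. The blind forecast of 42.0 kcal/mol for the barrier in electronic energy above the complex of the two partners at B3LYP-D3(BJ)/def2-SVP in the gas phase came out 10.6 kcal/mol too high. On the placing of that saddle point among the bonds, the blind forecast that the transition state would be central holds: early or late is judged here by the bond orders: on average the four forming and breaking bonds have come 58% of their way at the transition state (early under 40%, late over 60%), which makes it central; the place on the way, in per cent of the stretch, is a second measure.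

Do the bonds change together or one after the other? The blind forecast that O6-H6 would change before H3-C3 along the path holds: along the path H3-C3 lags behind O6-H6. Along the path O6-H6 and H6-N1 change together, and along the path H3-C8 lags behind O6-H6. Turning to the shape of the whole profile, the blind forecast that the path would run in one stage holds: the path has a single stage.

Now go on down the path and follow H3, passing from C3 to C8. For that atom and for H6, at 98% of the stretch of the path in which the bonds change, the electronic energy at B3LYP-D3(BJ)/def2-SVP in the gas phase is 18.8 kcal/mol above the complex of the two partners, with H3-C8 at 1.13 Å (bond order 0.83), H6-N1 at 1.02 Å (0.89), H3-C3 at 1.87 Å (0.08), O6-H6 at 2.10 Å (0.02). From the point at 98% of that stretch the energy has 4.5 kcal/mol yet to fall to the minimum at the product end of the path. The step as drawn has a reaction energy of 14.3 kcal/mol at B3LYP-D3(BJ)/def2-SVP in the gas phase, in electronic energy, between the minima at the two ends of the path.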